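In `C[CH2:2][CH:4](C)[NH:1][N:9]=O>>[H]/[N:1]=[CH:4]/C.C[CH2:2][N:9]=O`, a nitroso group sits on N1, and N1 also bears one hydrogen and the branched carbon C4. C4 carries one hydrogen, a methyl group and an ethyl group. C2 is the methylene carbon of that ethyl group, and a methyl group ends the chain beyond it. The nitroso group is N9 double-bonded to an oxygen, and N1 is the other neighbour of N9. The reactant is an open-chain nitrosamine with a secondary butyl group on its amine nitrogen, and it has no ring as drawn. Its class: steps of two public data sets, computed anew, in which bonds between the same elements form, break and change their order in the same pattern.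

One molecule goes in and two come out. The bond C4-C2 breaks, and the ethyl group leaves the branched carbon. The bond N1-N9 breaks, and the nitroso group leaves N1. The bond C2-N9 forms between these two fragments, so the ethyl group passes from C4 to N9. C4-N1 rises to a double bond. In the drawing no hydrogen changes its atom, and the oxygen stays on N9. At the saddle point the reacting atoms C2, C4, N1 and N9 form a ring of four atoms. The products are ethanimine, `[H]/[N:1]=[CH:4]/C`, where C4 now bears a double bond to N1 beside its hydrogen and methyl group, and nitrosoethane, `C[CH2:2][N:9]=O`, where the methylene carbon C2 now bears N9 beside its methyl group and two hydrogens.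

Barriers from the minimum at the reactant end of the path, in electronic energy, in the gas phase, on geometries optimised at B3LYP-D3(BJ)/def2-SVP. The barrier of this step: 78.0 kcal/mol at M06-2X/def2-TZVP; 77.6 kcal/mol at ωB97M-V/def2-TZVP; the move, -0.4 kcal/mol. Eight of ten of the 48 steps of its class computed alike show a move between -1.9 kcal/mol and 0.0 kcal/mol, with a median of -1.0 kcal/mol: this step lies inside that span. Add the class's median to a barrier at M06-2X/def2-TZVP: in eight of ten or more of these steps the sum lay within 1.0 kcal/mol of the barrier at ωB97M-V/def2-TZVP; on a next step of the class allow for as much. For this step too the sum came within the allowance: 77.0 kcal/mol, 0.6 kcal/mol from its barrier at ωB97M-V/def2-TZVP; taken as it is, the barrier at M06-2X/def2-TZVP misses that at ωB97M-V/def2-TZVP by 0.4 kcal/mol; this step is itself among the 48 steps counted.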